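`CS(=O)(=O)[C:6]([CH:2]=[CH2:4])=[CH2:5].O=C1OC[CH:3]=[CH:1]1`

Bond bookkeeping to start: C4-C3 forms and C5-C1 forms. Those are the two new carbon-carbon bonds. Inside the diene, C4-C2 drops to a single bond and C6-C5 drops to a single bond, while C2-C6 rises to a double bond. In the other molecule, C3-C1 drops to a single bond.

The diene is `CS(=O)(=O)[C:6]([CH:2]=[CH2:4])=[CH2:5]`. The methylsulfonyl group stands on C6, an inner carbon of the four-carbon chain, and C4 and C5 are its methylene ends. The partner is `O=C1OC[CH:3]=[CH:1]1`, a five-membered lactone; C1 is bonded to the carbonyl carbon and C3 to the ring methylene next to oxygen. The product is `CS(=O)(=O)[C:6]1=[CH:2][CH2:4][C@H:3]2COC(=O)[C@H:1]2[CH2:5]1`, where a new six-membered carbocycle shares C3-C1 with the lactone ring and the sulfonyl group still stands on C6.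

At the saddle point the reacting atoms form a ring of six atoms, and the approach is exo. The saddle point and the minima on both sides were optimised at B3LYP-D3(BJ)/def2-SVP in the gas phase. Every other level below is a single point on those structures.

Questions for myself. How high is the barrier at the level of the geometries? What does each of the other three levels give for it? What does each give for the reaction energy? Which way, and by how much, does each one shift the barrier against the level of the geometries?

Convention before any number: energies are given in electronic energy at B3LYP-D3(BJ)/def2-SVP in the gas phase, unless something else is named, and a barrier is counted from the separated molecules.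

Barriers, level by level: keeping the structures of the saddle point and of the minima on both sides as B3LYP-D3(BJ)/def2-SVP gave them, the barrier in electronic energy above the separated molecules in the gas phase is 10.9 kcal/mol at B3LYP-D3(BJ)/def2-SVP, 10.7 kcal/mol at B3LYP-D3(BJ)/6-31G(d), 9.3 kcal/mol at PBE0-D3(BJ)/def2-SVP and 17.0 kcal/mol at ωB97X-D/6-311+G(d,p).

Now the reaction energies, same order of levels. At the geometries' own level the calculation finds a reaction energy in electronic energy between the separate, relaxed molecules of the two sides at B3LYP-D3(BJ)/def2-SVP in the gas phase that comes to -47.8 kcal/mol. With the other basis set comes a reaction energy in electronic energy between the separate, relaxed molecules of the two sides at B3LYP-D3(BJ)/6-31G(d)//B3LYP-D3(BJ)/def2-SVP in the gas phase that comes to -47.1 kcal/mol. The next single points yield a reaction energy in electronic energy between the separate, relaxed molecules of the two sides at PBE0-D3(BJ)/def2-SVP//B3LYP-D3(BJ)/def2-SVP in the gas phase that comes to -58.1 kcal/mol. The fourth entry is a reaction energy in electronic energy between the separate, relaxed molecules of the two sides at ωB97X-D/6-311+G(d,p)//B3LYP-D3(BJ)/def2-SVP in the gas phase that comes to -50.0 kcal/mol.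

Then the shifts of the barrier, again in that order. For the change of basis set alone, in electronic energy in the gas phase, the change from B3LYP-D3(BJ)/def2-SVP to B3LYP-D3(BJ)/6-31G(d)//B3LYP-D3(BJ)/def2-SVP moves the barrier, counted from the separated molecules, by 0.2 kcal/mol, which counts as about the same. Next in line, in electronic energy in the gas phase, the change from B3LYP-D3(BJ)/def2-SVP to PBE0-D3(BJ)/def2-SVP//B3LYP-D3(BJ)/def2-SVP lowers the barrier, counted from the separated molecules, by 1.6 kcal/mol. And for the fourth level, in electronic energy in the gas phase, the change from B3LYP-D3(BJ)/def2-SVP to ωB97X-D/6-311+G(d,p)//B3LYP-D3(BJ)/def2-SVP raises the barrier, counted from the separated molecules, by 6.1 kcal/mol.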